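In `CC(=O)[C:3](/[CH:9]=[N:6]/C)=[C:4](\C)[CH3:2]>>CC(=O)/[C:3](=[CH:9]/[NH:6]C)[C:4](C)=[CH2:2]`, the bond H2-N6 has to be made and the bond H2-C2 has to be broken. The step drawn here, read from left to right, is a [1,5] sigmatropic shift of hydrogen from a methyl group, cis to the imine carbon and facing the lone pair of nitrogen, to the nitrogen of a 1-azadiene, giving a dienamine.

Before trusting any energy, read the drawing with care. C2 is a methyl carbon on C4, and C4 is double-bonded to C3. C3 carries the acetyl group and C9, and C9 is double-bonded to N6, which bears a methyl group. In the drawn product, C2-C4 rises to a double bond and C4-C3 drops to a single bond. C3-C9 rises to a double bond and C9-N6 drops to a single bond.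

A sceptic asks next what a barrier for this step is worth. The saddle point and the minima on both sides were optimised at B3LYP-D3(BJ)/def2-SVP, and every other level is a single point on those geometries. What does each level give for the same structures? How far does each number stand from that of the geometry's own level? What part does the dispersion term play?

Here the level is B3LYP-D3(BJ)/def2-SVP in the gas phase, energies are told in electronic energy and a barrier is measured from the reactant at its lowest located minimum, save where something else is named. The starting number belongs to the geometry's own level: the step has to cross a 20.6 kcal/mol barrier above the reactant at its lowest located minimum, in electronic energy at B3LYP-D3(BJ)/def2-SVP in the gas phase.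

The first check takes the dispersion term out of the energy, which leaves a 21.2 kcal/mol barrier above the reactant at its lowest located minimum, in electronic energy at B3LYP/def2-SVP//B3LYP-D3(BJ)/def2-SVP in the gas phase. Does the basis set matter? The next single point brings a 23.3 kcal/mol barrier above the reactant at its lowest located minimum, in electronic energy at B3LYP-D3(BJ)/def2-TZVP//B3LYP-D3(BJ)/def2-SVP in the gas phase. Two further levels remain to be asked. One of them gives a 24.9 kcal/mol barrier above the reactant at its lowest located minimum, in electronic energy at M06-2X/6-311+G(d,p)//B3LYP-D3(BJ)/def2-SVP in the gas phase. The other gives a 24.7 kcal/mol barrier above the reactant at its lowest located minimum, in electronic energy at ωB97X-D/def2-TZVP//B3LYP-D3(BJ)/def2-SVP in the gas phase.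

What of the product? How far does it lie from the reactant, and does that number depend on the level? The geometry's own level has a reaction energy that comes to -4.0 kcal/mol between the reactant and the product, each at its lowest located minimum, in electronic energy at B3LYP-D3(BJ)/def2-SVP in the gas phase. The energy with the dispersion term taken out has a reaction energy that comes to -3.5 kcal/mol between the reactant and the product, each at its lowest located minimum, in electronic energy at B3LYP/def2-SVP//B3LYP-D3(BJ)/def2-SVP in the gas phase. The next single point brings a reaction energy that comes to -3.0 kcal/mol between the reactant and the product, each at its lowest located minimum, in electronic energy at B3LYP-D3(BJ)/def2-TZVP//B3LYP-D3(BJ)/def2-SVP in the gas phase. Then comes a reaction energy that comes to -3.2 kcal/mol between the reactant and the product, each at its lowest located minimum, in electronic energy at M06-2X/6-311+G(d,p)//B3LYP-D3(BJ)/def2-SVP in the gas phase. The remaining level gives a reaction energy that comes to -3.6 kcal/mol between the reactant and the product, each at its lowest located minimum, in electronic energy at ωB97X-D/def2-TZVP//B3LYP-D3(BJ)/def2-SVP in the gas phase.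

Now the barriers again, each set against the geometry's own level, and the dispersion term comes first. Here, at B3LYP-D3(BJ)/def2-SVP, in electronic energy, the D3(BJ) dispersion term moves the barrier, counted from the reactant at its lowest located minimum, by 0.6 kcal/mol: the two values count as about the same. Turning to the basis set, in electronic energy in the gas phase, the change from B3LYP-D3(BJ)/def2-SVP to B3LYP-D3(BJ)/def2-TZVP//B3LYP-D3(BJ)/def2-SVP raises the barrier, counted from the reactant at its lowest located minimum, by 2.7 kcal/mol. For the next level, in electronic energy in the gas phase, the change from B3LYP-D3(BJ)/def2-SVP to M06-2X/6-311+G(d,p)//B3LYP-D3(BJ)/def2-SVP raises the barrier, counted from the reactant at its lowest located minimum, by 4.3 kcal/mol. And for the remaining one, in electronic energy in the gas phase, the change from B3LYP-D3(BJ)/def2-SVP to ωB97X-D/def2-TZVP//B3LYP-D3(BJ)/def2-SVP raises the barrier, counted from the reactant at its lowest located minimum, by 4.1 kcal/mol.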